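In `CC(C)(c1c(F)c(F)c(F)c(F)c1F)[C:1]#[CH:6].C[S:2][OH:4]>>CC(C)(c1c(F)c(F)c(F)c(F)c1F)[C:1](=[CH2:6])[S@@:2](C)=[O:4]`, the bonds C6-H4 and C1-S2 have to form and O4-H4 has to break. The step drawn here, read from left to right, is a syn addition of a sulfenic acid to an alkyne over five centres, giving the vinyl sulfoxide. The alkyne, `[CH:6]#[C:1]C(C)(C)c1c(F)c(F)c(F)c(F)c1F`, is terminal: C6 carries one hydrogen and is triply bonded to C1, and C1 carries a quaternary carbon. That quaternary carbon bears two methyl groups and a pentafluorophenyl group, a six-membered carbon ring with fluorine on each of its five remaining positions. The sulfenic acid, `C[S:2][OH:4]`, is a chain of three heavy atoms: a methyl group on S2, then a single bond from S2 to O4, and H4 on O4. Neither molecule carries a formal charge. The acid offers both of the atoms that the alkyne has to take up. H4 goes to C6, the terminal carbon, and S2 goes to C1, the carbon with the quaternary substituent. O4 gives up H4 and stays on S2. In the product, `[CH2:6]=[C:1]([S@@:2](C)=[O:4])C(C)(C)c1c(F)c(F)c(F)c(F)c1F`, C6-C1 stands as a double bond, and C6 is a methylene end that holds the former H4 beside its original hydrogen. C1 now bears S2 as its new substituent. S2 is the sulfur of a sulfoxide, bonded to C1, to the methyl group and to O4, which is drawn with a double bond to sulfur, and the drawing gives this sulfur one defined configuration. Geometries from B3LYP-D3(BJ)/def2-SVP; on them electronic energies in the gas phase, barriers from the separated molecules. -1.0 kcal/mol: by so much this step's barrier moves from M06-2X/def2-TZVP, 11.2 kcal/mol, to ωB97M-V/def2-TZVP, 10.2 kcal/mol. In its class the 338 steps computed alike have a median move of -0.6 kcal/mol; eight of ten are found in the span from -1.1 kcal/mol to -0.3 kcal/mol: this step lies inside that span. For a next step computed alike, put the ωB97M-V/def2-TZVP barrier at the M06-2X/def2-TZVP barrier plus the class's median, allowance 0.5 kcal/mol: no fewer than eight of ten counted steps lay within the allowance. Taken as it is, this step's barrier at M06-2X/def2-TZVP misses the one at ωB97M-V/def2-TZVP by 1.0 kcal/mol; the sum comes to 10.6 kcal/mol with the median, 0.4 kcal/mol away: within the allowance. This step belongs to the 338 steps counted.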